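Which of the two orientations in which methyl azide can add to the alkyne bearing a methyl group and a cyclobutyl group has the lower barrier, and what do the two transition states look like?

The azide `C[N:7]=[N+:1]=[N-:9]` carries its methyl group on the terminal nitrogen N7. The central nitrogen N1 bears the formal positive charge, and the other terminal nitrogen N9 bears the formal negative charge and no group. The alkyne `C[C:2]#[C:5]C1CCC1` has a methyl group on C2 and a four-membered carbon ring on C5.

Two new bonds must form on either path, and the two ends of the azide can meet the two alkyne carbons in two ways. Path 1 is drawn as `C[N:7]=[N+:1]=[N-:9].C[C:2]#[C:5]C1CCC1>>C[n:7]1[n:1][n:9][c:5](C2CCC2)[c:2]1C`. Here N7-C2 and N9-C5 form, and the product `Cc1c(C2CCC2)nnn1C` has the two methyl groups on neighbouring ring atoms. Path 2 is drawn as `C[N:7]=[N+:1]=[N-:9].C[C:2]#[C:5]C1CCC1>>C[n:7]1[n:1][n:9][c:2](C)[c:5]1C1CCC1`. Here N7-C5 and N9-C2 form, and the product `C[c:2]1[n:9][n:1][n:7](C)[c:5]1C1CCC1` has the methyl group on N7 beside the cyclobutyl ring. Both products contain the same five-membered ring of N7, N1, N9, C2 and C5.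

From these structures the forecaster reasoned that neither partner was strongly polarized and that the two paths would differ mainly through the groups meeting at the forming bonds. The forecaster argued that the methyl group on N7 and the cyclobutyl ring on C5 would press on each other in the transition state of path 2, and that this should raise the barrier there. The forecaster thought that the cyclobutyl group would release slightly more electron density than methyl and that C5 would then attach preferentially to the electrophilic N9, an inference that is probably mistaken, since a stronger donor on C5 should make the far carbon C2 the more nucleophilic one. Both effects were expected to be mild and to point the same way. The forecaster expected that path 1 would have the lower barrier.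

For the barriers, energies are given in electronic energy at ωB97M-V/def2-TZVP//B3LYP-D3(BJ)/def2-SVP in the gas phase and a barrier is counted from the separated molecules, unless something else is named. The blind forecast that path 1 would have the lower barrier does not hold: the barrier in electronic energy above the separated molecules at ωB97M-V/def2-TZVP//B3LYP-D3(BJ)/def2-SVP in the gas phase on path 2, 20.6 kcal/mol, and that on path 1, 21.1 kcal/mol, are about the same. Set side by side, the barrier in electronic energy above the separated molecules at ωB97M-V/def2-TZVP//B3LYP-D3(BJ)/def2-SVP in the gas phase of path 1 and that of path 2 lie 0.5 kcal/mol apart, which counts as about the same. On the choice between them, path 2 and path 1 lie too close to name a winner.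

Each path can now be followed to its saddle point, where the reacting atoms form a ring of five atoms. Distances come next, and N7-C2 at the transition state of path 1, 2.23 Å, is longer than N9-C5, 2.15 Å. On the other path, N9-C2 at the transition state of path 2, 2.14 Å, is shorter than N7-C5, 2.24 Å.

Progress of each bond is a separate question, and the bond orders are of Wiberg's kind, in the IAO basis, at B3LYP-D3(BJ)/def2-SVP. At the transition state of path 1, N9-C5 and N7-C2 are about equally far along. Turning to the other orientation, N9-C2 and N7-C5 are about equally far along at the transition state of path 2. Comparing the two, the two paths are about the same in the mean share of their change in bond order that the two forming bonds have made and the synchronicity, all at the transition state. As for position along each path, the transition state is early in both paths.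

At the other end of each path lie the products, and the reaction energy in electronic energy between the separate, relaxed molecules of the two sides at ωB97M-V/def2-TZVP//B3LYP-D3(BJ)/def2-SVP in the gas phase on path 1, -74.9 kcal/mol, is lower than that on path 2, -73.6 kcal/mol. The last comparison returns to the two saddle points: the barrier in electronic energy above the separated molecules at B3LYP-D3(BJ)/def2-SVP in the gas phase on path 2, 15.0 kcal/mol, and that on path 1, 15.5 kcal/mol, are about the same.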